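`[Pd+:1]([c:5]1nc(nc(NC)c1OC)N1CCN(C)CC1)(<-[OH:4][B-:3]1([c:2]2ccc(cc2)F)OCCO1)<-[P:6](C1CCCCC1)(C1CCCCC1)C1CCCCC1`

The fluorophenyl ring is bound to boron through C2, and the pyrimidinyl ring is bound to palladium through C5. The step to be judged is `[Pd+:1]([c:5]1nc(nc(NC)c1OC)N1CCN(C)CC1)(<-[OH:4][B-:3]1([c:2]2ccc(cc2)F)OCCO1)<-[P:6](C1CCCCC1)(C1CCCCC1)C1CCCCC1>>[Pd:1](<-[P:6](C1CCCCC1)(C1CCCCC1)C1CCCCC1)(<-[OH:4][B:3]1OCCO1)([c:5]1nc(nc(c1OC)NC)N1CCN(CC1)C)[c:2]1ccc(F)cc1`. The change drawn is a transmetalation from boron to palladium. Pd1 carries tricyclohexylphosphine through P6, and the remaining drawn neighbour is O4, the hydroxyl oxygen that carries B3. Boron B3 holds C2, O4 and both oxygens of the ethylene glycol ring at the start, and C2 has gone from it at the end. The pyrimidinyl ring carries a methoxy group beside C5, a methylamino group next along, and a methylpiperazine ring on the carbon between its nitrogens. The drawing leaves it out, but C2 bridges B3 and Pd1 from the start. Both energies and geometries were taken from the neural network potential OrbMol v2.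

The forecaster began from the charges: a cationic palladium held by a strongly donating phosphine, and an anionic boronate whose full set of neighbours left C2-B3 polarised and rich in electrons, with the aryl group primed to migrate. It reasoned that no ligand had to leave and no oxygen bridge had to form, since O4 already sat on the metal and C2 already touched it, which made the step a short slide of the ipso carbon through the ring of Pd1, O4, B3 and C2. The fluorine across the ring from C2 counted as a small drag on the carbon's nucleophilicity. Two costs weighed more heavily: C2 had to take the site facing the strong donor P6, and the pyrimidinyl group, the cyclohexyl rings and the methoxy group beside C5 crowded the metal. Against these it set the neutralisation of opposite charges and the return of boron to a neutral, planar, oxygen-stabilised form, and it settled on a modest barrier. It placed the saddle point early to central, with Pd1-C2 already near bonding and C2-B3 clearly stretched.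

Which bonds change in the step? The bond Pd1-C2 is completed, and C2-B3 is lost. How far has each travelled? Pd1-C2 is 2.37 Å in the starting form, 2.14 Å at the top of the barrier and 2.04 Å in the final form. The forecast of 2.26 Å for the forming bond at the saddle point proved 0.12 Å too long. In the starting form C2-B3 is 1.64 Å, at the top of the barrier 2.02 Å. The forecast of 1.87 Å for the breaking bond at the saddle point ended up 0.15 Å too short. The potential approximates ωB97M-V with def2-TZVPD.

What happens to the ring of Pd1, O4, B3 and C2 on the way up? The angle Pd1-C2-B3 goes from 85° in the starting form to 75° at the top of the barrier, and B3-O4 is 1.55 Å in the starting form, 1.45 Å at the top of the barrier and 1.38 Å in the final form. Pd1-O4 is 2.16 Å in the starting form and 2.19 Å at the top of the barrier. Does the pyrimidinyl ring move on the metal? Pd1-C5 is 1.95 Å in the starting form, 1.96 Å at the top of the barrier and 1.96 Å in the final form. Where do the neighbours of the metal stand? Around Pd1, C2 faces P6 and O4 faces C5 at the top of the barrier. The angle P6-Pd1-C2 is 176° at the top of the barrier and 176° in the final form. No further arrangement of the groups round palladium was computed.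

What does the step cost? Numbers mean gas-phase electronic energy, measured from the first minimum. The computation finds a saddle point 12.4 kcal/mol above the start. One initial conformer lies behind the barrier. On the barrier the forecaster gave 12.0 kcal/mol, which is 0.4 kcal/mol too low. The end minus the start comes to 0.8 kcal/mol, and the two count as level.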